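What could the forecaster see, and what was hidden from it? It saw the two drawn structures, `C[C:9](=O)[N:4](N)[C:3](C)=[O:8]` and `C[C:9](=O)[O:8]/[C:3](C)=[N:4]/N`, and the list of bonds that change. It saw no geometry, no energy and no bond order from any calculation.

The drawings alone say this much. N4 carries an amino group and two acetyl groups, one through C9 and one through C3. C3 bears the oxygen O8. In the product C9 is attached to O8. N4-C9 breaks, C9-O8 forms, N4-C3 rises to a double bond, and C3-O8 drops to a single bond. The atoms C9, N4, C3 and O8 make a ring of four atoms at the transition state.

From there the forecaster reasoned that no outside helper takes part, so the acetyl carbon would have to migrate across that small ring. It expected the oxygen to reach the acetyl carbon at a poor angle and the angles at N4 and C3 to be compressed, so the barrier should be high. The forecaster thought that the amino group on N4 would ease the departure of the nitrogen somewhat. For the geometry, it expected a fairly symmetric ring, with both the forming and the breaking bond stretched beyond their resting values. The forecaster judged the step to be close to thermoneutral, so the transition state should lie midway between the two ends and be called central.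

What has to be known before any of this can be weighed? To begin with, the lengths of the two bonds at rest and at the saddle point. For the bond that forms, the calculation gives a C9-O8 distance of 1.38 Å at the product end of the path and a C9-O8 distance of 1.77 Å at the transition state. On that length: the forecast of 1.85 Å for C9-O8 came out 0.08 Å too long, which counts as a hit. For the bond that breaks, the calculation gives an N4-C9 distance of 1.42 Å at the reactant end of the path and an N4-C9 distance of 1.91 Å at the transition state. On that length: the forecast of 1.80 Å for N4-C9 came out 0.11 Å too short, which counts as a hit.

Is this point truly a saddle, and what moves there? The calculation finds a single imaginary frequency of 334i cm-1. Within that mode, C9-O8 makes up 63% of the stretching of the two forming and breaking bonds in the imaginary mode, and N4-C9 makes up 37% of the stretching of the two forming and breaking bonds in the imaginary mode.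

Lengths alone do not tell how much bonding remains, and a definition is needed here: the charges are IAO charges and the bond orders are of Wiberg's kind, in the IAO basis, at B3LYP-D3(BJ)/def2-SVP. The calculation assigns a bond order of 0.47 for C9-O8 at the transition state and a bond order of 0.41 for N4-C9. The two bonds of the ring that stay in place show a bond order of 1.53 for N4-C3 and a bond order of 1.31 for C3-O8. How does the charge sit on the migrating carbon and its two partners? The calculation gives C9 with a charge of 0.43 e at the reactant end of the path and C9 with a charge of 0.49 e at the transition state. The nitrogen appears as N4 with a charge of -0.11 e at the reactant end of the path and N4 with a charge of -0.23 e at the transition state. The oxygen appears as O8 with a charge of -0.45 e at the reactant end of the path and O8 with a charge of -0.43 e at the transition state.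

How far along is each change? By the calculated bond orders, C9-O8 has covered 47% of the way to its product bond order, and N4-C9 has covered 62% of the way to its product bond order. On the average of the pair, the two forming and breaking bonds have made 54% of their change in bond order on average, and the calculation adds a synchronicity of 0.86 at the transition state. As for the course of the path, the path runs in two stages through a single transition state, with no minimum between them. On the place of the saddle point: the blind forecast that the transition state would be central holds: the saddle point is central.

Now the energies, which need a convention: energies are given in electronic energy at ωB97M-V/def2-TZVP//B3LYP-D3(BJ)/def2-SVP in the gas phase, unless something else is named, and a barrier is counted from the minimum at the reactant end of the path. What separates the two ends? The calculation gives a reaction energy of 19.3 kcal/mol in electronic energy between the minima at the two ends of the path at ωB97M-V/def2-TZVP//B3LYP-D3(BJ)/def2-SVP in the gas phase. At this level, the step runs further uphill than the forecaster's guess of close to thermoneutral. How high is the climb, and does the answer depend on the method used? The calculation gives a barrier of 40.1 kcal/mol in electronic energy above the minimum at the reactant end of the path at B3LYP-D3(BJ)/def2-SVP in the gas phase. A second method gives a barrier of 41.2 kcal/mol in electronic energy above the minimum at the reactant end of the path at M06-2X/def2-TZVP//B3LYP-D3(BJ)/def2-SVP in the gas phase. The third gives a barrier of 38.8 kcal/mol in electronic energy above the minimum at the reactant end of the path at ωB97M-V/def2-TZVP//B3LYP-D3(BJ)/def2-SVP in the gas phase. On that barrier: the blind forecast of 40.0 kcal/mol for the barrier in electronic energy above the minimum at the reactant end of the path at ωB97M-V/def2-TZVP//B3LYP-D3(BJ)/def2-SVP in the gas phase came out 1.2 kcal/mol too high, which counts as a hit.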